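`C[C:5]([CH3:10])=[CH:3][N-:9][N+:1]#[C:7]c1cccnc1`

Start with two bonds, H10-C7 and H10-C10, and read them in the reaction as drawn: `C[C:5]([CH3:10])=[CH:3][N-:9][N+:1]#[C:7]c1cccnc1>>C[C:5](=[CH2:10])/[CH:3]=[N:9]\[N:1]=[CH:7]\c1cccnc1`. As drawn, from left to right, this step is a [1,6] shift of hydrogen from a methyl group, cis to the dipole on the far carbon of the vinyl group, to the nitrile carbon of an N-vinyl nitrile imine, giving an azine. This shift is one of two rival steps of this nitrile imine, and this calculation does not show it to beat the other, ring closure to a 4H-pyrazole. H10-C7 is the bond you have to make, and H10-C10 is the bond you have to break. What do you have on the left? A nitrile imine: C7 is triple-bonded to N1, which carries the positive charge, and N1 is bonded to N9, which carries the negative charge. C7 also bears a pyridine ring, with one ring carbon between the ring nitrogen and the carbon bonded to C7. N9 is bonded to C3, which bears one hydrogen and is double-bonded to C5. C5 bears two methyl groups, and C10, with H10 on it, is the carbon of one of them. What do you have on the right? An azine with no formal charges. C7 bears the former H10 beside the pyridine ring, C10 is a methylene end with two hydrogens, and C5 bears the other methyl group. Which other bonds change in the drawing? C10-C5 rises to a double bond, C3-N9 rises to a double bond, and C5-C3 drops to a single bond. N1-C7 is drawn triple on the left and double on the right. One set of geometries, optimised at B3LYP-D3(BJ)/def2-SVP, serves both levels; electronic energies in the gas phase are used throughout; reaction energies are differences between the reactant and the product, each at its lowest located minimum. The reaction energy of this step is -19.7 kcal/mol at B3LYP-D3(BJ)/def2-SVP, -26.9 kcal/mol at ωB97M-V/def2-TZVP, a shift of -7.2 kcal/mol. Among the 99 steps counted for this class, the median shift is -7.2 kcal/mol and eight of ten fall between -8.6 kcal/mol and -5.9 kcal/mol; this step, one of those counted, lies inside that span. For a further step of this class, take 7.2 kcal/mol off the value at B3LYP-D3(BJ)/def2-SVP, and the result estimates that step's reaction energy at ωB97M-V/def2-TZVP, usually to within 1.4 kcal/mol (how far that span reaches from its median); what the margin covers is the shift's spread among the counted steps, not the error of either level. On this step -19.7 kcal/mol less 7.2 kcal/mol gives -26.9 kcal/mol, which is the value computed at ωB97M-V/def2-TZVP to the tenth; without the median shift the two values lie 7.2 kcal/mol apart.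

How often such an estimate holds was counted on some computed cases of the class; for further cases it may hold less often.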